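Notes to self on the acetyl shift `[H]/[N:1]=[C:9](/O)[CH:4](N)[C:2](C)=O>>C[C:2](=O)[NH:1]/[C:9](O)=[CH:4]/N`. The forecaster saw the two drawn structures, the list of bonds that change, and the level and medium. It saw no number from the calculation.

What the drawings show: in `[H]/[N:1]=[C:9](/O)[CH:4](N)[C:2](C)=O` the atoms N1 and C4 both hang on C9, and the acetyl carbon C2 is bonded to C4. In `C[C:2](=O)[NH:1]/[C:9](O)=[CH:4]/N` that acetyl carbon sits on N1. N1-C2 forms and C2-C4 breaks. N1-C9 drops to a single bond and C9-C4 rises to a double bond. C4 also carries an amino group, and C9 a hydroxyl group. The reacting atoms at the saddle point are N1, C9, C4 and C2, a ring of four atoms.

Now the forecast, kept brief. The forecaster pictured the acetyl carbon bridging above the chain of N1, C9 and C4, partly bonded to both ends. The forecaster reasoned that the carbonyl carbon could take up electron density from the nitrogen lone pair while its old bond loosened. The forecaster thought that this would help the bridged arrangement. It reasoned that the amino group on C4 and the hydroxyl group on C9 would help as well, by pushing electron density toward the new double bond. The forecaster argued that a migration of this kind should still be costly, since nothing outside the molecule would assist with a proton or a base. For the geometry, the forecaster reasoned that a bridging shift should keep both partial bonds long at once. The breaking bond was expected to be stretched a bit more than the forming one. On the look of the saddle point, the forecaster concluded that it should be central.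

On to the computed structure, geometry to begin with. The bond that has to go starts from a C2-C4 distance of 1.55 Å at the reactant end of the path. In the optimised saddle point I find a C2-C4 distance of 2.14 Å at the transition state. For this breaking bond, the forecast of 2.05 Å for C2-C4 was 0.09 Å too short, which counts as a hit.

The new bond to nitrogen comes next: the calculation gives an N1-C2 distance of 1.99 Å. The forecast of 1.95 Å for N1-C2 was 0.04 Å too short, which counts as a hit. For reference, the path ends with an N1-C2 distance of 1.36 Å at the product end of the path.

How far has the bonding come at that point? A convention to fix before going on: by bond order is meant the Wiberg bond order in the IAO basis, by charge the IAO charge, at B3LYP-D3(BJ)/def2-SVP. The saddle point has N1-C2 with a bond order of 0.38 at the transition state and C2-C4 with a bond order of 0.31. The two bonds of the chain show up as C9-C4 with a bond order of 1.23 and N1-C9 with a bond order of 1.21. Taken as progress, N1-C2 stands at 30% of its change in bond order, and C2-C4 stands at 69% of its change in bond order. Worth noting for later: C2-C4 is further along than N1-C2 at the transition state, and along the path the bonds change in one stage. Also, on average the two forming and breaking bonds stand at 50% of their change in bond order at the transition state. As to where the saddle point lies on the way, the blind forecast that the transition state would be central holds: the transition state is central.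

Charges, each beside its reactant value. C2 carries a charge of 0.39 e on C2 at the reactant end of the path and a charge of 0.41 e on C2 at the transition state. On the nitrogen there is a charge of -0.51 e on N1 at the reactant end of the path and a charge of -0.58 e on N1 at the transition state. C4 has a charge of -0.07 e on C4 at the reactant end of the path and a charge of -0.12 e on C4 at the transition state.

Energies at the end. The convention: what follows is electronic energy at ωB97M-V/def2-TZVP on geometries from B3LYP-D3(BJ)/def2-SVP in the gas phase wherever nothing else is named, with each barrier counted from the minimum at the reactant end of the path. Between the two ends the calculation finds a -2.6 kcal/mol reaction energy in electronic energy between the minima at the two ends of the path at ωB97M-V/def2-TZVP//B3LYP-D3(BJ)/def2-SVP in the gas phase. The climb to the four-atom ring comes out as a barrier of 60.3 kcal/mol in electronic energy above the minimum at the reactant end of the path at ωB97M-V/def2-TZVP//B3LYP-D3(BJ)/def2-SVP in the gas phase. On that height, the blind forecast of 42.0 kcal/mol for the barrier in electronic energy above the minimum at the reactant end of the path at ωB97M-V/def2-TZVP//B3LYP-D3(BJ)/def2-SVP in the gas phase was 18.3 kcal/mol too low.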